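`CO[c:4]1[cH:3][cH:1]o[cH:5]1.c1coc(C[CH:9]=[O:6])n1`

I start with the groups. The furan oxygen is flanked by C1 and C5. The methoxy group sits on C4, which is bonded to C3 and C5. The other partner is an aldehyde: C9 is double-bonded to O6, and a methylene on C9 leads to an oxazole ring. Here is the step: `CO[c:4]1[cH:3][cH:1]o[cH:5]1.c1coc(C[CH:9]=[O:6])n1>>CO[C:4]1=[CH:3][C@H:1]2O[C@@H:5]1[O:6][C@@H:9]2Cc1ncco1`.

As drawn, from left to right, this step is a hetero-Diels-Alder reaction of a diene with a heterodienophile.

Two bonds form, C1-C9 and C5-O6. C9-O6 drops to a single bond, and C3-C4 rises to a double bond. The reacting atoms form a ring of six atoms, on an exo path.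

The forecaster reasoned that the methoxy group would raise the nucleophilicity of the furan. It reasoned that this group would make C5 the most nucleophilic end. It judged that this push would not line up with the bonds being made, and it expected little help from charge stabilization. The forecaster thought the furan would have to give up the stabilization of its ring, and it judged the carbonyl a poor partner with a strong pi bond. The forecaster concluded that each of these costs would push the barrier up. For the reaction energy, it reasoned that two sigma bonds would replace two pi bonds, one of them the strong carbonyl pi bond. The forecaster thought the lost ring stabilization and the tension of the bridged skeleton would cost energy, and it thought the acetal at C5 would recover some. It expected the step to run modestly downhill overall.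

Now I need an energy, so I fix the convention. The setting, unless another is named: electronic energy, ωB97M-V/def2-TZVP//B3LYP-D3(BJ)/def2-SVP, the gas phase, with a barrier measured from the separated molecules.

The calculation gives a 22.8 kcal/mol barrier above the separated molecules, in electronic energy at ωB97M-V/def2-TZVP//B3LYP-D3(BJ)/def2-SVP in the gas phase. The blind forecast of 29.0 kcal/mol for the barrier in electronic energy above the separated molecules at ωB97M-V/def2-TZVP//B3LYP-D3(BJ)/def2-SVP in the gas phase was 6.2 kcal/mol too high.

Next I walk through the kinds of energy. Zero-point energy brings a 24.8 kcal/mol barrier above the separated molecules, in electronic energy with zero-point energy at ωB97M-V/def2-TZVP//B3LYP-D3(BJ)/def2-SVP in the gas phase. Enthalpy brings a 23.9 kcal/mol barrier above the separated molecules, in enthalpy at ωB97M-V/def2-TZVP//B3LYP-D3(BJ)/def2-SVP in the gas phase. Free energy comes to a 38.4 kcal/mol barrier above the separated molecules, in free energy (harmonic, 1 atm) at ωB97M-V/def2-TZVP//B3LYP-D3(BJ)/def2-SVP in the gas phase. The treatment of low modes after Grimme places each vibration's entropy between that of a harmonic oscillator and that of a free rotor, with softer vibrations closer to the rotor, while zero-point energy and enthalpy stay harmonic. That treatment gives a 39.2 kcal/mol barrier above the separated molecules, in free energy (low modes after Grimme, 1 atm) at ωB97M-V/def2-TZVP//B3LYP-D3(BJ)/def2-SVP in the gas phase. I switch the standard state and find a 36.5 kcal/mol barrier above the separated molecules, in free energy (harmonic, 1 M) at ωB97M-V/def2-TZVP//B3LYP-D3(BJ)/def2-SVP in the gas phase. With the Grimme treatment, the same switch gives a 37.3 kcal/mol barrier above the separated molecules, in free energy (low modes after Grimme, 1 M) at ωB97M-V/def2-TZVP//B3LYP-D3(BJ)/def2-SVP in the gas phase.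

Now the starting point of the count. I move the zero and get a 28.0 kcal/mol barrier above the complex of the two partners, in electronic energy at ωB97M-V/def2-TZVP//B3LYP-D3(BJ)/def2-SVP in the gas phase. Its free-energy partner is a 32.6 kcal/mol barrier above the complex of the two partners, in free energy (harmonic, 1 atm) at ωB97M-V/def2-TZVP//B3LYP-D3(BJ)/def2-SVP in the gas phase. Counted from the complex of the two partners the barrier in electronic energy at B3LYP-D3(BJ)/def2-SVP in the gas phase is 7.1 kcal/mol higher than counted from the separated molecules. One caution: in a basis of this size each partner borrows the other's basis functions once the two are close, which lowers the complex and the transition state by a few kcal/mol against the separated molecules (basis-set superposition).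

Where does the step lead? I land on a reaction energy that comes to -7.4 kcal/mol between the separate, relaxed molecules of the two sides, in electronic energy at ωB97M-V/def2-TZVP//B3LYP-D3(BJ)/def2-SVP in the gas phase. The blind forecast of -9.0 kcal/mol for the reaction energy in electronic energy between the separate, relaxed molecules of the two sides at ωB97M-V/def2-TZVP//B3LYP-D3(BJ)/def2-SVP in the gas phase was 1.6 kcal/mol too low, which counts as a hit. The path spans a reaction energy that comes to 2.7 kcal/mol between the minima at the two ends of the path, in electronic energy at ωB97M-V/def2-TZVP//B3LYP-D3(BJ)/def2-SVP in the gas phase. The same ends show a reaction energy that comes to 8.5 kcal/mol between the minima at the two ends of the path, in electronic energy at B3LYP-D3(BJ)/def2-SVP in the gas phase.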